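Question: for the rearrangement `C1[CH2:2][CH:1]1[C@H:9]1C[O:3]1>>C1[CH2:2][O:3]C[CH:9]=[CH:1]1`, how high is the barrier, how long are the changing bonds to oxygen at the saddle point, and where does the transition state lie between the two sides?

The forecaster could see the two drawn structures, the list of bonds that change, and the method; it could see no number of the calculation. The drawn structures say this much. The reactant `C1[CH2:2][CH:1]1[C@H:9]1C[O:3]1` has a three-membered carbon ring that holds C1 and C2, and C1 carries a three-membered ring with oxygen, in which C9 and O3 are bonded. The product `[CH:1]1=[CH:9]C[O:3][CH2:2]C1` is a six-membered ring with one oxygen and one double bond. Between the two pictures C2-O3 forms, C2-C1 breaks, C9-O3 breaks, and C1-C9 rises to a double bond.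

The forecaster reasoned that opening a carbon-carbon bond and a carbon-oxygen bond would cost much energy. It thought that the new bond to oxygen and the new double bond could pay this back only afterwards. The forecaster judged that related ring expansions of three-membered carbon rings should set the scale for the barrier, and it expected that the oxygen would not bring it down much. For C2-O3 the forecaster expected a long distance at the transition state, since it thought the oxygen would have to come over from a remote position. For C9-O3 the forecaster expected only a moderate stretch, because it thought that the relief from opening the small rings would come late. The forecaster pictured breaking and forming as both partly advanced, with neither expected to dominate, and it concluded that the transition state should be central.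

The saddle point and the energies at B97-D3/def2-mSVP are those of the data set of Grambow, Pattanaik and Green: electronic energies in the gas phase, each side as the set optimised it. The set checked that the motion of the imaginary mode fits the bonds that change and reports no path followed down from the saddle point. Bond orders (Wiberg, IAO basis) and IAO charges are ours, at B3LYP-D3(BJ)/def2-SVP on the set's geometries, as is any energy named at that level.

Geometry comes before energy. The forming bond is taken up at the saddle point, where the optimised structure has C2-O3 at 2.30 Å at the transition state; for comparison, the same pair of atoms shows C2-O3 at 1.41 Å in the product. On this distance, the blind forecast of 2.15 Å for C2-O3 at the transition state was 0.15 Å too short, which counts as a hit.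

Next the bond of the oxygen ring. The calculation finds C9-O3 at 1.44 Å in the reactant and C9-O3 at 2.14 Å at the transition state. The forecast of 1.95 Å for C9-O3 was 0.19 Å too short.

The carbon-carbon bond of the other small ring completes the picture of lengths, with C2-C1 at 1.51 Å in the reactant and C2-C1 at 2.06 Å at the transition state.

Bond orders say how much of each bond is present at the saddle point. They show C2-O3 with a bond order of 0.37, C2-C1 with a bond order of 0.25 and C9-O3 with a bond order of 0.20. The bond between the two former ring junctions appears as C1-C9 with a bond order of 1.52. Expressed as shares of the change between reactant and product: C2-O3 has made 36% of its change in bond order, and C2-C1 has made 76% of its change in bond order. For the third bond, C9-O3 has made 84% of its change in bond order. Comparing the forming bond with each of the others, at the transition state, C2-C1 is further along than C2-O3, and at the transition state, C2-O3 is less advanced than C9-O3. Breaking thus runs ahead of forming, against the forecaster's guess that neither would dominate. As a single figure, the three forming and breaking bonds have made 65% of their change in bond order on average at the transition state. Regarding the location of the transition state, the blind forecast that the transition state would be central does not hold: the saddle point is late.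

The charges on the two atoms of the forming bond can be set side by side. Oxygen appears as O3 with a charge of -0.41 e in the reactant and O3 with a charge of -0.60 e at the transition state. Its partner is C2 with a charge of -0.27 e in the reactant and C2 with a charge of -0.07 e at the transition state.

Now the energies. Between the two sides the computed difference is a 19.7 kcal/mol reaction energy. For the back reaction there is a reverse barrier above the product that comes to 48.5 kcal/mol. In the forward direction the saddle point stands for a 68.2 kcal/mol barrier above the reactant. The blind forecast of 42.0 kcal/mol for the barrier was 26.2 kcal/mol too low.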